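A: The forecaster could see the structures, the list of bonds that change, the level and the medium, and it could see no number from the calculation. The reaction as drawn is `C[CH:7](O)[C:3](C)(O)[NH:5][CH2:4]N>>C[C-:3](O)/[NH+:5]=[CH:4]\N.C[CH2:7]O`.

B: Read the reactant off for me. What is joined to what?

A: In `C[CH:7](O)[C:3](C)(O)[NH:5][CH2:4]N`, C3 carries a methyl group, a hydroxyl group, N5 and C7. C7 carries a methyl group, a hydroxyl group and a hydrogen. N5 links C3 to C4, and C4 carries an amino group and H4.

B: And which bonds must change as drawn?

A: C3-C7 breaks, C4-H4 breaks and C7-H4 forms. H4 moves from C4 to C7, and that fragment is ethanol, `CCO`. The other fragment, `C[C-:3](O)/[NH+:5]=[CH:4]\N`, keeps the methyl and hydroxyl groups on C3 and the amino group on C4. It is drawn with a formal negative charge on C3, a formal positive charge on N5, and a double bond between N5 and C4.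

B: What would somebody build on that with no computer at hand?

A: The electrons of the breaking C3-C7 bond should stay on C3. The forecaster reasoned that the hydroxyl group would give that carbanion weak help and that the methyl group would slightly hinder it. C4 should lose H4 and join N5 in an iminium. The forecaster reasoned that a carbanion flanking an iminium would be a high-energy species.

B: And the look of the transition state?

A: The forecaster concluded that so costly a product would put the transition state late. C3-C7 should be largely broken by then, and C7-H4 should be already well advanced. C3-C7 should be stretched far past a normal single bond. C7-H4 should stand closer to its final length than to a nonbonded contact. The forecaster expected the barrier to reflect the cyclic transfer of H4 and the separation of charge.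

B: Now the calculation. How high is the climb?

A: For the energies, energies are given in electronic energy at ωB97M-V/def2-TZVP//B3LYP-D3(BJ)/def2-SVP in the gas phase, unless something else is named, and a barrier is counted from the minimum at the reactant end of the path. The calculation gives a 90.6 kcal/mol barrier in electronic energy above the minimum at the reactant end of the path at ωB97M-V/def2-TZVP//B3LYP-D3(BJ)/def2-SVP in the gas phase. The blind forecast of 52.0 kcal/mol for the barrier in electronic energy above the minimum at the reactant end of the path at ωB97M-V/def2-TZVP//B3LYP-D3(BJ)/def2-SVP in the gas phase came out 38.6 kcal/mol too low.

B: And the far end of the path?

A: The step carries a reaction energy in electronic energy between the minima at the two ends of the path at ωB97M-V/def2-TZVP//B3LYP-D3(BJ)/def2-SVP in the gas phase that comes to 54.9 kcal/mol.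

B: Take the bonds one at a time, starting from the one between the two carbons.

A: The reactant end has a C3-C7 distance of 1.56 Å at the reactant end of the path, and the optimised transition state has a C3-C7 distance of 2.88 Å at the transition state. The forecast of 2.25 Å for C3-C7 came out 0.63 Å too short.

B: What about the new bond to H4?

A: The product end of the path has a C7-H4 distance of 1.11 Å at the product end of the path, and the transition state has a C7-H4 distance of 1.52 Å at the transition state. The forecast of 1.35 Å for C7-H4 came out 0.17 Å too short.

B: And the bond that H4 leaves?

A: In the computed reactant there is a C4-H4 distance of 1.11 Å at the reactant end of the path, and the transition state has a C4-H4 distance of 1.32 Å at the transition state.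

B: How far has each bond come, then?

A: For that measure, the charges are IAO charges and the bond orders are of Wiberg's kind, in the IAO basis, at B3LYP-D3(BJ)/def2-SVP. The transition state has a bond order of 0.21 for C3-C7 at the transition state, a bond order of 0.41 for C7-H4 and a bond order of 0.53 for C4-H4. Between C3 and N5 it has a bond order of 1.34 for C3-N5. C3-C7 stands at 77% of its change in bond order. C7-H4 stands at 43% of its change in bond order, and C4-H4 stands at 43% of its change in bond order.

B: What of the charges on the two carbons that part?

A: C3 has a charge of 0.32 e on C3 at the reactant end of the path, and then a charge of 0.31 e on C3 at the transition state. C7 has a charge of 0.07 e on C7 at the reactant end of the path, and then a charge of -0.14 e on C7 at the transition state.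

B: In what sequence do the bonds move?

A: On that, along the path C3-C7 changes before C7-H4, and along the path C3-C7 changes before C4-H4. Along the path C7-H4 and C4-H4 change together. The path has a single stage.

B: Where along the path does the transition state sit?

A: On average the three forming and breaking bonds stand at 54% of their change in bond order at the transition state. The blind forecast that the transition state would be late does not hold: this is a central transition state.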